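Take the drawing first: `[C:4]([C@H:5]1[N:9](N=NC1=[O:7])CCC(C)C)([NH:3][c:6]1cncc[cH:2]1)=[O:1]`. Start at the branched end of the alkyl chain and walk along it to N9, which sits in a five-membered ring with a pair of linked nitrogens and the carbon carrying O7. The ring carbon C5, bonded to N9, carries the carbonyl carbon C4 with O1, and C4 is bonded to N3, which holds H3 and a pyridine ring through C6. You asked: how much does turning C4-N3 cost? No bond forms or breaks: this is a turn around the carbon-nitrogen bond of an N-aryl amide. The side of O1 is held by H3 in the first minimum and by C6 in the second minimum. The origin of the coordinates and energies is OrbMol v2, which is a neural network potential.

The forecaster reasoned that C4-N3 carried partial double character, so that turning it would break the overlap between the nitrogen lone pair and the carbonyl. The start, with H3 beside O1, looked like the less favoured form, with the pyridine ring pushed towards the crowded C5 and its bulky ring. The end, with C6 beside O1, looked like the normal arrangement for such an anilide; it relieved that clash, let the aryl ring lie almost flat, and let H3 reach O7 or N9 for a weak hydrogen bond, so the forecaster judged it clearly downhill. For the barrier, the forecaster took the usual cost from the normal form, trimmed it because the aryl ring competed for the lone pair, allowed that the electron-poor pyridine and the withdrawing C5 substituent pushed slightly the other way (a mistake for the pyridine, since an electron-poor ring competes more strongly for the lone pair and lowers the barrier further), and then subtracted the head start of the higher form. At the saddle, the forecaster reasoned, the lone pair no longer fed the carbonyl, so C4-N3 would stretch to about a single bond between a carbonyl carbon and a nitrogen.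

Energies are gas-phase electronic energy, counted from the starting minimum, except where stated. The calculation gives a saddle point 14.4 kcal/mol above the start in electronic energy. The path began from one initial conformer. The path also holds a free energy barrier of 13.9 kcal/mol at 298 K (low modes treated after Grimme) and a barrier of 21.1 kcal/mol in electronic energy for the way back. On the barrier in electronic energy the forecaster said 12.0 kcal/mol, which is 2.4 kcal/mol too low. The end lies 6.7 kcal/mol below the start in electronic energy, and in free energy at 298 K the end lies at -6.2 kcal/mol against the start. For the end minus the start in electronic energy the forecast was -5.0 kcal/mol, 1.7 kcal/mol too high. The potential was fitted to ωB97M-V/def2-TZVPD. In the first minimum C4-N3 is 1.36 Å, at the transition state 1.43 Å, in the second minimum 1.35 Å. For the axis at the saddle point the guess, 1.43 Å, equals what was computed. C4-O1 is 1.21 Å in the first minimum, 1.20 Å in the transition state and 1.21 Å in the second minimum. The torsion O1-C4-N3-H3 runs from about 5° in the first minimum to 60° at the transition state and to about -175° in the second minimum, and the torsion O1-C4-N3-C6 passes from about 170° through -67° at the saddle to about 0°. At the saddle point both groups on N3 lean toward O1, one on each face of the carbonyl plane, and the total of the bond angles around N3 reads about 335° at the saddle, against 358° in the first minimum and 360° in the second minimum. Just one of the two paths over the top was computed. The distance H3···O7 stands at 4.2 Å at the saddle, against 4.4 Å in the first minimum and 2.0 Å in the second minimum. A turn about C5-C4 comes with the motion: the dihedral angle N9-C5-C4-O1 is about 120° in the first minimum, -6° in the transition structure and about 30° in the second minimum. A turn about N3-C6 comes with the motion: in the first minimum the twist about N3-C6 (zero when flat) is about 85°, at the saddle point about 25°, in the second minimum about 0°.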